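Notes to self on one step: `C[Se@@:4](=[O:1])[C:5](C)(C)[CH2:6]C1CC1>>C[Se:4][OH:1].C[C:5](C)=[CH:6]C1CC1`.

The forecaster pictured O1 reaching across to take H6 from C6 in one motion with no intermediate. As drawn, from left to right, this step is a selenoxide syn elimination.

Reading the drawing before anything else. Se4 carries a methyl group, O1 and C5. C5 carries two methyl groups and C6. C6 carries H6, one more hydrogen and a cyclopropyl ring. Going left to right, H6-O1 forms, H6-C6 breaks, C5-Se4 breaks, Se4-O1 drops to a single bond, and C6-C5 rises to a double bond. The two products are a small selenium compound with O1 and H6 on it and an alkene that keeps the cyclopropyl ring on C6.

The forecaster argued that a quaternary C5 would make the carbon-selenium bond weak. It thought the cyclopropyl ring on C6 would feed electron density into the developing double bond. It judged that the emerging trisubstituted alkene would be well stabilised. It assumed that the oxygen on selenium would be strongly basic and would reach H6 with little distortion. It concluded that these features together would make the barrier low.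

The hydrogen got its own guess. The forecaster expected H6 to sit roughly midway between C6 and O1. From that midway hydrogen the forecaster concluded that the transition state would be central.

Now the calculation, and the energy convention comes first, for my own later reading: unless the sentence names something else, read every energy as electronic energy with zero-point energy at M06-2X/def2-TZVP on geometries from B3LYP-D3(BJ)/def2-SVP in the gas phase and every barrier as measured from the minimum at the reactant end of the path. On the shape of the profile, the path has a single stage. In the calculation the climb comes out as a barrier of 22.6 kcal/mol in electronic energy with zero-point energy above the minimum at the reactant end of the path at M06-2X/def2-TZVP//B3LYP-D3(BJ)/def2-SVP in the gas phase. The blind forecast of 16.0 kcal/mol for the barrier in electronic energy with zero-point energy above the minimum at the reactant end of the path at M06-2X/def2-TZVP//B3LYP-D3(BJ)/def2-SVP in the gas phase was 6.6 kcal/mol too low. The step as a whole carries a reaction energy of -7.7 kcal/mol in electronic energy with zero-point energy between the minima at the two ends of the path at M06-2X/def2-TZVP//B3LYP-D3(BJ)/def2-SVP in the gas phase.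

Next the geometry around the moving hydrogen, starting on the carbon side. The optimised structures have an H6-C6 distance of 1.10 Å at the reactant end of the path and an H6-C6 distance of 1.28 Å at the transition state. The forecast of 1.32 Å for H6-C6 was 0.04 Å too long, which counts as a hit.

Over on the oxygen side, the saddle point has an H6-O1 distance of 1.34 Å, on the way to an H6-O1 distance of 0.98 Å at the product end of the path. The blind forecast of 1.35 Å for H6-O1 at the transition state was 0.01 Å too long, which counts as a hit.

The carbon-selenium side goes from a C5-Se4 distance of 2.05 Å at the reactant end of the path to a C5-Se4 distance of 2.60 Å at the transition state.

Electrons next, and a convention again: bond orders are Wiberg bond orders in the IAO basis and charges are IAO charges, at B3LYP-D3(BJ)/def2-SVP. Se4 shows a charge of 1.05 e on Se4 at the reactant end of the path against a charge of 0.65 e on Se4 at the transition state. C5 shows a charge of -0.07 e on C5 at the reactant end of the path against a charge of 0.08 e on C5 at the transition state. O1 shows a charge of -0.89 e on O1 at the reactant end of the path against a charge of -0.73 e on O1 at the transition state. H6 shows a charge of 0.14 e on H6 at the reactant end of the path against a charge of 0.22 e on H6 at the transition state.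

Then the bond orders at the saddle point. The hydrogen in transit has an H6-C6 bond order of 0.54 beside an H6-O1 bond order of 0.35. The bond order of H6-C6 at the transition state, 0.54, is larger than that of C5-Se4, 0.38. The new alkene link shows a C6-C5 bond order of 1.27 at the transition state.

Worth keeping for later is how the two bonds to H6 move along the path: along the path H6-C6 and H6-O1 change together. H6-C6 and H6-O1 are about equally far along at the transition state.

In percentages, H6-C6 stands at 44% of its change in bond order at the transition state, and H6-O1 stands at 43% of its change in bond order. C5-Se4 stands at 52% of its change in bond order, and the three forming and breaking bonds have made 46% of their change in bond order on average.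

That leaves the look of the saddle point as a whole. The blind forecast that the transition state would be central holds: the transition state is central.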